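`c1cc(-c2ccoc2)[n:4][c:3]([N:5]=[N+:1]=[N-:6])c1>>c1cc(-c2ccoc2)[n:4]2[n:6][n:1][n:5][c:3]2c1`

`Clc1ccc(-c2ccc[c:3]([N:5]=[N+:1]=[N-:6])[n:4]2)cc1>>Clc1ccc(-c2ccc[c:3]3[n:5][n:1][n:6][n:4]23)cc1`

Read from left to right, both reactions drawn here are of one class: each is an azide-tetrazole ring closure.

The 3-furyl member and the 4-chlorophenyl member share one core: a pyridine ring with an azide group on C3, the ring carbon bonded to the ring nitrogen N4. The azide is a chain of three nitrogens. N5 is attached to C3, N1 stands in the middle with a formal positive charge, and N6 is the end of the chain with a formal negative charge. In both members the ring closes through the lone new bond, N4-N6, and the drawing shows no bond breaking. Nothing leaves and nothing is added, so each product is an isomer of its azide. C3-N5, drawn as a single bond in the azide, gains double-bond character in the product. The drawn products carry no formal charges.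

The one group that differs sits on the ring carbon on the other side of N4 from C3. That carbon has no label, and it is bonded directly to N4, so the group stands next to an atom that gains a bond. In the 3-furyl member the group is a furan ring, five-membered with one oxygen, attached through a ring carbon that has no bond to the oxygen. In the 4-chlorophenyl member it is a benzene ring with a chlorine on the carbon opposite the point of attachment. Each product has two fused rings: a five-membered tetrazole ring sharing an edge with the six-membered ring of the original pyridine. The varied group stays on its carbon, beside N4.

One set of geometries, from B3LYP-D3(BJ)/def2-SVP, serves both kinds of energy, and the harmonic frequencies come from there too; the two barriers have the same kind of zero: the reactant at its lowest located minimum; the level and the medium stay the same throughout: B3LYP-D3(BJ)/def2-SVP, in the gas phase; gaps of 1.0 kcal/mol or less are left uncalled; a free energy here means 298.15 K and an ideal gas at 1 atm for every molecule.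

In electronic energy the calculation gives 19.6 kcal/mol for the 3-furyl member and 20.8 kcal/mol for the 4-chlorophenyl member; the 3-furyl member's is the lower by 1.2 kcal/mol.

In free energy the barrier is 20.1 kcal/mol for the 3-furyl member and 21.8 kcal/mol for the 4-chlorophenyl member; the gap is 1.7 kcal/mol, and the lower barrier is the 3-furyl member's.

Going from electronic energy to free energy, the barrier of the 3-furyl member moves by +0.5 kcal/mol, that of the 4-chlorophenyl member by +1.0 kcal/mol; the gap, the 4-chlorophenyl member's barrier less the 3-furyl member's, goes from +1.2 kcal/mol to +1.7 kcal/mol: a move of 0.5 kcal/mol.

With 442 pairs of 386 reactions of this class counted, the same change of the kind of energy moves a barrier by 0.3 kcal/mol in the median and a pair's gap by 0.1 kcal/mol, sizes without sign; eight of ten gaps move by 0.3 kcal/mol or less; counted over the 85 pairs whose gap is called in electronic energy: the same order in free energy in 82, the other order in none, too close to call in 3; this pair is one of those counted.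

As for a further pair of this class, the estimate of the gap in free energy is the gap in electronic energy, to within 0.3 kcal/mol in eight cases of ten; against a gap's 0.1 kcal/mol, a barrier's own median move is 0.3 kcal/mol: twice as much or more; what is counted is what the change of the kind of energy does to a pair's gap, not the error of the harmonic treatment.

Here the gap moves by 0.5 kcal/mol, which is beyond the allowance of 0.3 kcal/mol; the order of the two holds, with the 3-furyl member the lower in electronic energy as in free energy.

How often such an estimate holds was counted on some computed cases of the class; for further cases it may hold less often.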